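`C[C@@H](O)[CH2:2][C:9]#[N:1]`

Read the drawing from the cyano end: C9 and N1 make up a cyano group, and that group sits on the methylene carbon C2, whose other neighbour is a stereocentre carrying a hydroxyl group and a methyl group: `C[C@@H](O)[CH2:2][C:9]#[N:1]>>C[C@@H](O)[CH2:2][N+:1]#[C-:9]`. In this step a carbon-nitrogen bond forms and a carbon-carbon bond breaks; the steps of its class, steps that start from one molecule, taken from two public data sets and computed anew, all share this pattern of bonds between the same elements. Membership goes by the changing bonds and by which of them share an atom, not by what else the molecule bears; the largest member has 10 non-hydrogen atoms.

The starting molecule is a small nitrile that also bears a secondary alcohol. C9 has two neighbours as drawn: C2 through a single bond and N1 through a triple bond. N1 is bonded to C9 alone and stands at the end of the chain. C2 bears two hydrogens besides its bonds to C9 and to the alcohol carbon. The hydroxyl oxygen stands two bonds from C2, on that neighbouring carbon. Neither C9 nor N1 carries a hydrogen, and the drawing shows no formal charge anywhere in the starting molecule. In this step C2-C9 breaks and C2-N1 forms, and both changes meet at the methylene carbon. The product is an isocyanide, an isomer of the starting nitrile. New in it is the link from C2 to N1: N1 now carries a formal positive charge, and C9, at the end of the chain, bears a formal negative charge and has N1 as its one neighbour.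

Both barriers are electronic energies in the gas phase, counted from the minimum at the reactant end of the path, on geometries from B3LYP-D3(BJ)/def2-SVP. This step's barrier is 63.8 kcal/mol at B3LYP-D3(BJ)/def2-SVP and 58.5 kcal/mol at ωB97M-V/def2-TZVP: it moves by -5.3 kcal/mol. For that change the class's median is -1.9 kcal/mol over 297 steps computed alike; eight of ten lie between -5.2 kcal/mol and +5.7 kcal/mol; this step lies under the lower end of that span. The class moves by -1.9 kcal/mol in the median, by less than its allowance; on a single step the median may help or not; for a next step computed alike expect the barrier at ωB97M-V/def2-TZVP within 7.6 kcal/mol of its barrier at B3LYP-D3(BJ)/def2-SVP plus the class's median: it held in eight of ten or more of these steps. 5.3 kcal/mol is this step's miss with nothing added, 3.4 kcal/mol its miss with the median added (63.8 kcal/mol gives 61.9 kcal/mol, against 58.5 kcal/mol at ωB97M-V/def2-TZVP); the second is within the allowance; the allowance is the greater distance from the median to an end of the span, so a step past the end nearer the median may still lie within it. This step is one of the 297 steps counted.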